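`Fc1c(F)c(F)c([C:1]2=[C:3](Cl)[C:9](=[O:6])[C:10](=[O:4])[O:2]2)c(F)c1F>>[O+:4]#[C-:10].Fc1c(F)c(F)c([C:1](=[O:2])[C:3](Cl)=[C:9]=[O:6])c(F)c1F`

`CC(=O)c1ccc([C:1]2=[C:3](Cl)[C:9](=[O:6])[C:10](=[O:4])[O:2]2)cc1>>CC(=O)c1ccc([C:1]([C:3](Cl)=[C:9]=[O:6])=[O:2])cc1.[C-:10]#[O+:4]`

The two reactions drawn here belong to one class: read from left to right, each is a loss of carbon monoxide from a furan-2,3-dione to an alpha-oxoketene.

A single group separates the two structures: the aryl group on C1 is pentafluorophenyl in the pentafluorophenyl member and 4-acetylphenyl in the 4-acetylphenyl member. In the pentafluorophenyl member, fluorine stands on each of the five ring carbons of the aryl group that are not bonded to C1. In the 4-acetylphenyl member, an acetyl group stands on the aryl carbon opposite the one bonded to C1. The rest of the reactant is the same in both members: a five-membered ring of C1, C3, C9, C10 and O2. In this ring, O2 bridges C1 and C10, and C1 is double-bonded to C3, which carries chlorine. C9 is a carbonyl carbon with O6, and C10 is a carbonyl carbon with O4. Two bonds break in each reaction, O2-C10 and C10-C9, and the ring opens. C10 and O4 leave as carbon monoxide, and C10-O4 rises to a triple bond. In the remaining chain, O2-C1 rises to a double bond, C3-C1 drops to a single bond and C9-C3 rises to a double bond. The second product is thus an alpha-oxoketene, with a ketone at C1 and O2, chlorine on C3, and the ketene unit running from C3 through C9 to O6. C1 is an end of neither breaking bond; it stands next to O2, which is an end of O2-C10. The aryl group stays on C1 in the alpha-oxoketene.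

Both members' barriers are counted from the reactant at its lowest located minimum; at 1.0 kcal/mol or less a gap counts as too close to call; the barriers are told at B3LYP-D3(BJ)/def2-SVP, in the gas phase, all of them; each structure is optimised at B3LYP-D3(BJ)/def2-SVP, and the harmonic frequencies are computed on it at the same level; the zero-point-corrected energy is the electronic energy plus the zero-point energy of the harmonic vibrations.

In electronic energy the barrier is 30.1 kcal/mol for the pentafluorophenyl member and 35.0 kcal/mol for the 4-acetylphenyl member, a gap of 4.9 kcal/mol with the pentafluorophenyl member as the lower.

In the zero-point-corrected energy one finds a barrier of 27.2 kcal/mol for the pentafluorophenyl member and of 32.0 kcal/mol for the 4-acetylphenyl member: the pentafluorophenyl member has the lower one, by 4.8 kcal/mol.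

The pentafluorophenyl member's barrier moves by -2.9 kcal/mol from electronic energy to the zero-point-corrected energy, the 4-acetylphenyl member's by -3.0 kcal/mol; taken as the 4-acetylphenyl member's barrier less the pentafluorophenyl member's, the gap is +4.9 kcal/mol in electronic energy and +4.8 kcal/mol in the zero-point-corrected energy, a move of 0.1 kcal/mol.

For the 345 pairs counted in this class, which 238 reactions make up, a barrier's move has a median size of 2.8 kcal/mol, a gap's move one of 0.1 kcal/mol, and eight of ten gaps move by no more than 0.2 kcal/mol; where the gap is called in electronic energy, in 196 pairs, the order holds in the zero-point-corrected energy in 191, turns in none and is too close to call in 5; this pair is one of those counted.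

When a further pair of the class is taken up, the gap in the zero-point-corrected energy is usually found within 0.2 kcal/mol of the gap in electronic energy; a barrier by itself moves by 2.8 kcal/mol in the median, at least twice as far as a gap (0.1 kcal/mol); these numbers leave aside how near the harmonic treatment comes to the truth.

Worked on this pair: a move of 0.1 kcal/mol, within the 0.2 kcal/mol that eight of ten keep; the pentafluorophenyl member has the lower barrier in electronic energy and in the zero-point-corrected energy alike: the order holds.

How often such an estimate holds was counted on some computed cases of the class; for further cases it may hold less often.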